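Let us look at what sits on the reacting atoms in `Clc1ccccc1[N:2]=[N+:7]=[N-:4].FC(F)(F)C[C:1]#[CH:8]>>FC(F)(F)C[c:1]1[n:2](-c2ccccc2Cl)[n:7][n:4][cH:8]1`. On the azide, N2 carries a phenyl ring, and that ring has a chlorine on the carbon right beside the one bonded to N2. N7 is the middle nitrogen with the formal plus charge, and N4 is the outer nitrogen with the formal minus charge; neither carries a group. On the alkyne, C1 bears a methylene that leads on to a trifluoromethyl group, and C8 bears a hydrogen. Two bonds form, N2-C1 and N4-C8, and the product holds a ring of five atoms: C1, N2, N7, N4 and C8. In that ring the chlorophenyl group stays on N2 and the methylene stays on C1, so these two groups sit on neighbouring ring atoms, while C8 keeps its hydrogen. As drawn, from left to right, this step is a 1,3-dipolar cycloaddition of an azide to an alkyne.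

We have one path to talk about. Its saddle point and the minima on both sides were optimised at B3LYP-D3(BJ)/def2-SVP, and each further level on our board is a single point on those geometries. How high is the barrier at the level that found the geometries? What do M06-2X/def2-TZVP and ωB97M-V/def2-TZVP give for it? And how far does each stand from the starting figure?

We fix our reading of the energies now: unless the sentence names something else, read every energy as electronic energy at B3LYP-D3(BJ)/def2-SVP in the gas phase and every barrier as measured from the separated molecules. For the saddle point the calculation gives a barrier of 12.3 kcal/mol above the separated molecules, in electronic energy at B3LYP-D3(BJ)/def2-SVP in the gas phase. For the whole step we write down a -73.3 kcal/mol reaction energy between the separate, relaxed molecules of the two sides, in electronic energy at B3LYP-D3(BJ)/def2-SVP in the gas phase.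

Now we keep the structures and change the level, taking one name at a time, beginning with M06-2X/def2-TZVP. The barrier entry here is a barrier of 20.2 kcal/mol above the separated molecules, in electronic energy at M06-2X/def2-TZVP//B3LYP-D3(BJ)/def2-SVP in the gas phase. Beside it goes a -69.8 kcal/mol reaction energy between the separate, relaxed molecules of the two sides, in electronic energy at M06-2X/def2-TZVP//B3LYP-D3(BJ)/def2-SVP in the gas phase. How far does that barrier stand from our starting figure? In electronic energy in the gas phase, the change from B3LYP-D3(BJ)/def2-SVP to M06-2X/def2-TZVP//B3LYP-D3(BJ)/def2-SVP raises the barrier, counted from the separated molecules, by 7.9 kcal/mol.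

Then comes the third name on the board, ωB97M-V/def2-TZVP, again on those structures. Its barrier entry is a barrier of 17.1 kcal/mol above the separated molecules, in electronic energy at ωB97M-V/def2-TZVP//B3LYP-D3(BJ)/def2-SVP in the gas phase. Its entry for the whole step is a -74.9 kcal/mol reaction energy between the separate, relaxed molecules of the two sides, in electronic energy at ωB97M-V/def2-TZVP//B3LYP-D3(BJ)/def2-SVP in the gas phase. And the distance from our starting figure for this one? In electronic energy in the gas phase, the change from B3LYP-D3(BJ)/def2-SVP to ωB97M-V/def2-TZVP//B3LYP-D3(BJ)/def2-SVP raises the barrier, counted from the separated molecules, by 4.8 kcal/mol.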